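`O=C1CC[N+:7](=[CH2:5])[N-:3]1.CN(C)C(=O)[CH:9]=[CH2:4]`

The question: what does exchanging the group on C9 do to the barrier and to the transition state of this ring-forming step? The single change is that group: the dimethylcarbamoyl group of `C=CC(=O)N(C)C` gives way to the cyclobutyl group of `C=CC1CCC1`, while `C=[N+]1CCC(=O)[N-]1` stays as drawn. Drawn for the dimethylcarbamoyl member, the reaction is `O=C1CC[N+:7](=[CH2:5])[N-:3]1.CN(C)C(=O)[CH:9]=[CH2:4]>>CN(C)C(=O)[C@H:9]1[N:3]2C(=O)CC[N:7]2[CH2:5][CH2:4]1`. The drawn product holds two fused five-membered rings. Two bonds form, C5-C4 and N3-C9. C5-N7 drops to a single bond, and C4-C9 drops to a single bond. The varied group therefore sits directly on an atom that gains a bond, at one end of the double bond C4-C9. C4, the methylene end of that double bond, joins C5. How high is the barrier for each member? How far has each new bond come at the transition state, and what charge sits on C9 and on C4?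

Energies are given in electronic energy at ωB97M-V/def2-TZVP//B3LYP-D3(BJ)/def2-SVP in the gas phase and a barrier is counted from the separated molecules, unless something else is named. Each member's transition state is the exo one; the endo paths are not compared here. In the calculation, going from the dimethylcarbamoyl member to the cyclobutyl member raises the barrier in electronic energy above the separated molecules at ωB97M-V/def2-TZVP//B3LYP-D3(BJ)/def2-SVP in the gas phase by 6.7 kcal/mol, from 1.8 kcal/mol to 8.5 kcal/mol.

Now the transition states of the two members. The charges are IAO charges and the bond orders are of Wiberg's kind, in the IAO basis, at B3LYP-D3(BJ)/def2-SVP. The transition state is early in both members, and the two members are about the same in the mean share of their change in bond order that the two forming bonds have made, the charge on C5 and the charge on N3, all at the transition state. The group stands on C9. The next bond to ask about is N3-C9, set against C5-C4 at the other end of the ring being made. In the dimethylcarbamoyl case, C5-C4 is further along than N3-C9 at the transition state of the dimethylcarbamoyl member. How evenly do the two new bonds change? The synchronicity at the transition state of the cyclobutyl member, 0.77, is larger than that at the transition state of the dimethylcarbamoyl member, 0.68. Where does the step end? The reaction energy in electronic energy between the separate, relaxed molecules of the two sides at ωB97M-V/def2-TZVP//B3LYP-D3(BJ)/def2-SVP in the gas phase for the dimethylcarbamoyl member, -47.8 kcal/mol, and that for the cyclobutyl member, -47.4 kcal/mol, are about the same. Another pair of barriers belongs beside these. The barrier in electronic energy above the separated molecules at B3LYP-D3(BJ)/def2-SVP in the gas phase for the cyclobutyl member, 2.7 kcal/mol, is higher than that for the dimethylcarbamoyl member, -4.5 kcal/mol.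

Charge comes next, on the atom that carries the group. The charge on C9 at the transition state of the cyclobutyl member, -0.07 e, is more positive than that at the transition state of the dimethylcarbamoyl member, -0.15 e. At the other end of the old double bond, the charge on C4 at the transition state of the dimethylcarbamoyl member, -0.28 e, is more positive than that at the transition state of the cyclobutyl member, -0.32 e. Does the charge on C4 go along with the barrier in this pair? In this pair the lower barrier in electronic energy above the separated molecules at ωB97M-V/def2-TZVP//B3LYP-D3(BJ)/def2-SVP in the gas phase goes with the less negative charge on C4 at the transition state.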